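`C[S:7]Cc1ccoc1.C=C[CH2:8][Cl:5]`

Read the drawing before anything else. S7 carries a methyl group and a methylene that leads on to a furan ring, a five-membered ring with one oxygen. C8 is a methylene as well, with a vinyl group on one side and Cl5 on the other. The step as drawn: `C[S:7]Cc1ccoc1.C=C[CH2:8][Cl:5]>>C=C[CH2:8][S@+:7](C)Cc1ccoc1.[Cl-:5]`. The step drawn here, read from left to right, is a bimolecular alkylation of a sulfide by an alkyl halide to a sulfonium salt. S7-C8 forms and C8-Cl5 breaks. Two neutral molecules go in, and a cation with a formal positive charge on sulfur comes out beside a chloride anion.

What should the structures lead one to expect? One would expect the vinyl group on C8 to lower the barrier. The forecaster reasoned that sulfur would be a soft and polarizable nucleophile suited to a soft carbon. It reasoned that the furan ring should only slightly reduce the nucleophilicity of sulfur through the methylene. The forecaster thought that a neutral sulfur would have to build up separated charge in the transition state, with sulfur positive and the leaving chloride negative. Chloride was thought to be a reasonable leaving group but no outstanding one.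

For the energy of the whole step, the forecaster argued that a strong carbon-chlorine bond would be traded for a weaker carbon-sulfur bond. The forecaster assumed that a polar medium would serve the separated ions well. It still expected the products to lie above the separated reactants.

How high is the climb, then? What follows is electronic energy at ωB97M-V/def2-TZVP on geometries from B3LYP-D3(BJ)/ma-def2-SVP (with p functions on hydrogen) in a conductor-like polarizable continuum model of acetonitrile wherever nothing else is named, with each barrier counted from the separated molecules; the geometries were optimised in that medium too. The calculation arrives at a barrier in electronic energy above the separated molecules at ωB97M-V/def2-TZVP//B3LYP-D3(BJ)/ma-def2-SVP (with p functions on hydrogen) in a conductor-like polarizable continuum model of acetonitrile that comes to 18.7 kcal/mol. The blind forecast of 22.0 kcal/mol for the barrier in electronic energy above the separated molecules at ωB97M-V/def2-TZVP//B3LYP-D3(BJ)/ma-def2-SVP (with p functions on hydrogen) in a conductor-like polarizable continuum model of acetonitrile lies 3.3 kcal/mol over the calculated value.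

That is one saddle point, and now the ladder of energy kinds, rung by rung. Next on the ladder comes a barrier in electronic energy with zero-point energy above the separated molecules at ωB97M-V/def2-TZVP//B3LYP-D3(BJ)/ma-def2-SVP (with p functions on hydrogen) in a conductor-like polarizable continuum model of acetonitrile that comes to 18.7 kcal/mol. The rung above it holds a barrier in enthalpy above the separated molecules at ωB97M-V/def2-TZVP//B3LYP-D3(BJ)/ma-def2-SVP (with p functions on hydrogen) in a conductor-like polarizable continuum model of acetonitrile that comes to 19.0 kcal/mol. Note for later: the free energy of activation is the free-energy difference between the transition state and the starting point, the quantity that enters a rate expression. The ladder now reaches a barrier in free energy (harmonic, 1 atm) above the separated molecules at ωB97M-V/def2-TZVP//B3LYP-D3(BJ)/ma-def2-SVP (with p functions on hydrogen) in a conductor-like polarizable continuum model of acetonitrile that comes to 29.5 kcal/mol. Handling the low modes differently brings a barrier in free energy (low modes after Grimme, 1 atm) above the separated molecules at ωB97M-V/def2-TZVP//B3LYP-D3(BJ)/ma-def2-SVP (with p functions on hydrogen) in a conductor-like polarizable continuum model of acetonitrile that comes to 31.0 kcal/mol. The other standard state, with the plain harmonic modes, brings a barrier in free energy (harmonic, 1 M) above the separated molecules at ωB97M-V/def2-TZVP//B3LYP-D3(BJ)/ma-def2-SVP (with p functions on hydrogen) in a conductor-like polarizable continuum model of acetonitrile that comes to 27.6 kcal/mol. With both changes in place the calculation has a barrier in free energy (low modes after Grimme, 1 M) above the separated molecules at ωB97M-V/def2-TZVP//B3LYP-D3(BJ)/ma-def2-SVP (with p functions on hydrogen) in a conductor-like polarizable continuum model of acetonitrile that comes to 29.1 kcal/mol.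

Back to bare electronic energy, with the geometries fixed and the method varied. With the saddle point and the minima on both sides kept as optimised at B3LYP-D3(BJ)/ma-def2-SVP (with p functions on hydrogen), the barrier in electronic energy above the separated molecules in a conductor-like polarizable continuum model of acetonitrile comes to 7.3 kcal/mol at B3LYP-D3(BJ)/ma-def2-SVP (with p functions on hydrogen), 10.4 kcal/mol at B3LYP-D3(BJ)/def2-TZVP, 14.8 kcal/mol at PBE0-D3(BJ)/def2-TZVP and 18.7 kcal/mol at ωB97M-V/def2-TZVP.

Now where the step leads. The step closes with a reaction energy in electronic energy between the minima at the two ends of the path at B3LYP-D3(BJ)/ma-def2-SVP (with p functions on hydrogen) in a conductor-like polarizable continuum model of acetonitrile that comes to -9.6 kcal/mol. It also has a reaction energy in electronic energy between the minima at the two ends of the path at ωB97M-V/def2-TZVP//B3LYP-D3(BJ)/ma-def2-SVP (with p functions on hydrogen) in a conductor-like polarizable continuum model of acetonitrile that comes to -5.7 kcal/mol. The two sides show a reaction energy in electronic energy between the separate, relaxed molecules of the two sides at ωB97M-V/def2-TZVP//B3LYP-D3(BJ)/ma-def2-SVP (with p functions on hydrogen) in a conductor-like polarizable continuum model of acetonitrile that comes to -0.5 kcal/mol. For the end point of the step, the blind forecast of 5.0 kcal/mol for the reaction energy in electronic energy between the separate, relaxed molecules of the two sides at ωB97M-V/def2-TZVP//B3LYP-D3(BJ)/ma-def2-SVP (with p functions on hydrogen) in a conductor-like polarizable continuum model of acetonitrile lies 5.5 kcal/mol over the calculated value.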